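Start with the reactant with me: `C[S@@:3](=[N:7]S(=O)(=O)C(F)F)[C:9](C)(C)[CH3:4]`. What is bonded to S3? You find a methyl group, a double bond to N7, and C9, the central carbon of a tert-butyl group. N7 carries a sulfonyl group with a difluoromethyl end. C9 holds two plain methyl groups and C4, and H4 is one of the hydrogens on C4. So nitrogen and that hydrogen stand in the same molecule, with S3, C9 and C4 between them.

Here is the whole change as drawn: `C[S@@:3](=[N:7]S(=O)(=O)C(F)F)[C:9](C)(C)[CH3:4]>>C[S:3][NH:7]S(=O)(=O)C(F)F.C[C:9](C)=[CH2:4]`.

As drawn, from left to right, this step is a syn elimination of a sulfilimine over five centres, the nitrogen taking the beta hydrogen, giving an alkene and a sulfenamide.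

Which bonds must change? H4-N7 forms, H4-C4 breaks, C9-S3 breaks, S3-N7 drops to a single bond, and C4-C9 rises to a double bond. S3 keeps its methyl group, and N7 keeps its sulfonyl group.

The saddle point and the minima on both sides were optimised at B3LYP-D3(BJ)/def2-SVP, and every other level here is a single point on those structures. How high is the barrier to this step? And how far does that number differ from level to level? The setting, unless another is named: electronic energy, B3LYP-D3(BJ)/def2-SVP, the gas phase, with a barrier measured from the reactant at its lowest located minimum.

Take the shifts before the barriers. Hold the basis set and swap the functional, and in electronic energy in the gas phase, the change from B3LYP-D3(BJ)/def2-SVP to ωB97X-D/def2-SVP//B3LYP-D3(BJ)/def2-SVP raises the barrier, counted from the reactant at its lowest located minimum, by 5.6 kcal/mol. Now take that same functional with another basis set, and in electronic energy in the gas phase, the change from B3LYP-D3(BJ)/def2-SVP to ωB97X-D/6-311+G(d,p)//B3LYP-D3(BJ)/def2-SVP raises the barrier, counted from the reactant at its lowest located minimum, by 6.7 kcal/mol. Take another functional with another basis set again, and in electronic energy in the gas phase, the change from B3LYP-D3(BJ)/def2-SVP to PBE0-D3(BJ)/def2-TZVP//B3LYP-D3(BJ)/def2-SVP raises the barrier, counted from the reactant at its lowest located minimum, by 8.7 kcal/mol.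

What are the barriers themselves? You begin from a 19.9 kcal/mol barrier at B3LYP-D3(BJ)/def2-SVP in the gas phase, in electronic energy, above the reactant at its lowest located minimum. Next comes a 25.5 kcal/mol barrier at ωB97X-D/def2-SVP//B3LYP-D3(BJ)/def2-SVP in the gas phase, in electronic energy, above the reactant at its lowest located minimum. Then the calculation has a 26.6 kcal/mol barrier at ωB97X-D/6-311+G(d,p)//B3LYP-D3(BJ)/def2-SVP in the gas phase, in electronic energy, above the reactant at its lowest located minimum. The series closes with a 28.6 kcal/mol barrier at PBE0-D3(BJ)/def2-TZVP//B3LYP-D3(BJ)/def2-SVP in the gas phase, in electronic energy, above the reactant at its lowest located minimum.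

Now the reaction energies, in the same order of levels. You begin from a 2.8 kcal/mol reaction energy at B3LYP-D3(BJ)/def2-SVP in the gas phase, in electronic energy, between the separate, relaxed molecules of the two sides. Next comes a 2.1 kcal/mol reaction energy at ωB97X-D/def2-SVP//B3LYP-D3(BJ)/def2-SVP in the gas phase, in electronic energy, between the separate, relaxed molecules of the two sides. Then the calculation has a 2.1 kcal/mol reaction energy at ωB97X-D/6-311+G(d,p)//B3LYP-D3(BJ)/def2-SVP in the gas phase, in electronic energy, between the separate, relaxed molecules of the two sides. The series closes with an 11.1 kcal/mol reaction energy at PBE0-D3(BJ)/def2-TZVP//B3LYP-D3(BJ)/def2-SVP in the gas phase, in electronic energy, between the separate, relaxed molecules of the two sides.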